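What barrier does the step `C1[C@@H](c2cc(O)c(O)cc2)[CH:4]=[C:9](c2c(cc(OC)cc12)O)[O:5][CH2:6][CH:7]=[CH2:3]>>c1c(c(O)ccc1[C@@H]1Cc2cc(cc(c2[C:9]([C@H:4]1[CH2:3][CH:7]=[CH2:6])=[O:5])O)OC)O` have, and how long are C3-C4 and C6-O5 at its transition state?

The forecaster pictured a concerted shift that would carry the allyl group from the enol oxygen O5 to the ring carbon C4. The forecaster reasoned that the aryl group on C9 should stabilise developing positive and radical character at that carbon. It reasoned that the phenol hydroxyl group beside the enol oxygen would reach O5 with its hydrogen, and that this contact should strengthen as O5 gained carbonyl character and negative charge. Both effects were expected to lower the barrier below that of the parent reaction. The forecaster judged that substitution at C4 would work against the forming bond. It argued that twisting of the enol ether in the reactant might cost some conjugation too. The forecaster concluded that the net effect should be a barrier below the parent's. For the transition state, the forecaster reasoned that bond breaking should outrun bond making. It expected C6-O5 to be stretched beyond its length in the parent, pushed by donor stabilisation and the contact to O5. It expected C3-C4 to remain the longer of the two, with the substitution at C4 keeping the forming bond long.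

The step is a Claisen rearrangement of an allyl enol ether.

The energies and coordinates were obtained with a neural network potential, OrbMol v2. Counting starts at the path's first minimum, in gas-phase electronic energy, save where noted.

The energy balance of the step is a reaction energy of -27.6 kcal/mol from start to end of the path. The climb comes out as a 23.7 kcal/mol barrier, and the blind forecast of 26.0 kcal/mol for the barrier lay 2.3 kcal/mol too high. The path began from a single starting conformer.

Now the bonds, read off the drawn structures. The reactant holds O5 between C9 and the allyl carbon C6, with a double bond from C9 to C4 and another from C7 to C3. In the product C4 carries the allyl group through C3, C9 and O5 form a ketone, and the double bond lies between C7 and C6. Between the two structures C3-C4 forms and C6-O5 breaks.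

Wiberg bond orders were computed with GFN2-xTB. The saddle point has C3-C4 with a bond order of 0.31 at the saddle and C6-O5 with a bond order of 0.48. Around C9, the same structure has C9-C4 with a bond order of 1.44 and O5-C9 with a bond order of 1.28. In the allyl part, the calculation gives C7-C6 with a bond order of 1.35 and C3-C7 with a bond order of 1.57.

Next come the lengths. The reactant has C6-O5 measuring 1.44 Å in the path's first minimum. The optimised transition state has a C6-O5 distance of 1.87 Å in the transition structure, and the forecast of 2.02 Å for C6-O5 lay 0.15 Å too long. The product has a C3-C4 separation of 1.54 Å at the product end. At the saddle point the new bond appears as C3-C4 measuring 2.26 Å at the saddle point, and the forecast of 2.32 Å for C3-C4 lay 0.06 Å too long. The potential imitates ωB97M-V with def2-TZVPD. The energy of the saddle point was lowered by three tenths of a kcal/mol, a correction fitted to DFT on like steps.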